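Which atoms form the ring in which the bonds change when these two molecules join, `C[N-:2][N+:4]#[C:9]C(F)(F)F.COC(OC)[C:8]#[CH:5]>>COC(OC)[c:8]1[n:2](C)[n:4][c:9](C(F)(F)F)[cH:5]1`, and what is new in the product?

The ring has five atoms: N2, N4 and C9 come from one molecule, C5 and C8 from the other. As drawn, from left to right, this step is a 1,3-dipolar cycloaddition of a nitrile imine to an alkyne. The nitrile imine is `C[N-:2][N+:4]#[C:9]C(F)(F)F`, an open chain of C9, N4 and N2. A triple bond joins C9 to N4; N4 carries a formal positive charge and N2 a formal negative charge. N2 also bears a methyl group, and C9 bears a trifluoromethyl group. The alkyne is `[CH:5]#[C:8]C(OC)OC`, with a triple bond between C5 and C8. C5 is the terminal carbon, with its hydrogen, and C8 bears a dimethoxymethyl group, a carbon with two methoxy groups on it. The product is `COC(OC)[c:8]1[cH:5][c:9](C(F)(F)F)[n:4][n:2]1C`, a single molecule, a pyrazole whose ring is made of the five atoms named above. Two bonds are new on this side. C9-C5 forms between the carbon with the trifluoromethyl group and the terminal alkyne carbon, and N2-C8 forms between the methylated nitrogen and the alkyne carbon with the dimethoxymethyl group. C9-N4 drops to a double bond of the ring, and C5-C8 drops to a double bond of the ring. The formal charges on N2 and N4 are gone as well.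

The level is B3LYP-D3(BJ)/def2-SVP in the gas phase, for geometries and harmonic frequencies too; the class is one in which two molecules become one; the two reaction energies told here are taken between the separate, relaxed molecules of the two sides, as the product side's energy less the reactant side's; each species counts as an ideal gas at 1 atm, 298.15 K. This step's reaction energy is -122.1 kcal/mol in electronic energy and -101.0 kcal/mol in free energy: a correction of +21.1 kcal/mol. By itself the entropy term is +16.7 kcal/mol: of two molecules' translation and rotation only one molecule's is left in the product; the remaining +4.4 kcal/mol of the correction comes from zero-point energy and thermal enthalpy. Taking every class together, over 22,021 computed steps in which two molecules become one, none larger than 28 non-hydrogen atoms, +18.1 kcal/mol is the median correction, and from +16.1 kcal/mol to +19.7 kcal/mol lie four in five; for a similar step of a class not counted here: add 18.1 kcal/mol to its electronic reaction energy; margin 2.0 kcal/mol. That count is mostly of cycloadditions, though, and a whole class of any kind can lie outside its margin, often at about 15 kcal/mol. Narrowed to this class (384 counted steps) the median correction is +20.0 kcal/mol and four in five fall between +18.5 kcal/mol and +21.5 kcal/mol; this step's own correction lies inside that range. To estimate the reaction energy in free energy of a further step of this class, add 20.0 kcal/mol to its electronic reaction energy and allow 1.5 kcal/mol (how far that range reaches from its median); what the margin covers is the correction's spread, not the error of a reaction energy. This step by the coarser rule: -104.0 kcal/mol, against -101.0 kcal/mol from the calculation, a gap of 3.0 kcal/mol, outside that rule's margin of 2.0 kcal/mol. With the class known, -122.1 kcal/mol plus 20.0 kcal/mol comes to -102.1 kcal/mol, which leaves 1.1 kcal/mol to the computed -101.0 kcal/mol, inside the class's margin of 1.5 kcal/mol; of the two the class's rule lands nearer.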